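In `CC(C)C[C:9](=O)[O:7]/[CH:4]=[CH:1]\[CH:3]=[N:2]\C>>CC(C)C[C:9](=O)[N:2](C)/[CH:3]=[CH:1]\[CH:4]=[O:7]`, which bonds must be made and broken, and between which labelled atoms?

As drawn, from left to right, this step is a 1,5-shift of an acyl group from oxygen to nitrogen.

N2-C9 must be made and O7-C9 must be broken. The left-hand molecule is an open-chain enol ester: C9 is the carbonyl carbon of an isovaleryl group, and its single bond to O7 ties that group to the alkene carbon C4. The acyl group ends in a branch of two methyl groups, set off from C9 by a methylene. At the other end of the chain stands an imine, whose nitrogen N2 carries a methyl group and has no bond to C9 on this side. The right-hand molecule is an open-chain amide with an aldehyde at its other end. There N2 is the amide nitrogen, bound to the acyl carbon C9, to the methyl group and to the alkene carbon C3. O7 is now the aldehyde oxygen at the end of the chain, bound to C4 alone. Between the two heteroatoms the drawn bonds alternate the other way: N2-C3 drops to a single bond, C3-C1 rises to a double bond, C1-C4 drops to a single bond, and C4-O7 rises to a double bond.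

The class is one in which one molecule becomes another; both reaction energies are taken between the reactant and the product, each at its lowest located minimum, the reactant side's energy being taken off the product side's; the geometries, the harmonic frequencies and the energies all come from one level, B3LYP-D3(BJ)/def2-SVP in the gas phase; each species counts as an ideal gas at 1 atm, 298.15 K. This step has an electronic reaction energy of -7.9 kcal/mol; in free energy it stands at -6.2 kcal/mol: a correction of +1.7 kcal/mol. By itself the entropy term is +1.0 kcal/mol: no molecule is gained or lost, so little free motion is traded for vibration or back; the remaining +0.7 kcal/mol of the correction comes from zero-point energy and thermal enthalpy. For the 14,077 computed steps of whatever class in which one molecule becomes another, the largest with 26 non-hydrogen atoms, the median of the corrections is 0.0 kcal/mol and four in five fall between -1.7 kcal/mol and +2.8 kcal/mol; for any such step of a class not counted here the electronic reaction energy stands as the estimate; margin 2.8 kcal/mol. For the 156 steps counted in this class alone the correction has a median of +1.4 kcal/mol and spans +0.5 kcal/mol to +2.4 kcal/mol in four cases of five; this step's own correction lies inside that range. Knowing the class sharpens the estimate: add 1.4 kcal/mol to the electronic reaction energy of a further step to reach the one in free energy, margin 1.0 kcal/mol (how far that range reaches from its median); the margins told here describe the correction's spread, not the reaction energy's accuracy. This step by the coarser rule: -7.9 kcal/mol unchanged, against -6.2 kcal/mol from the calculation, a gap of 1.7 kcal/mol, inside that rule's margin of 2.8 kcal/mol. By the class's rule the estimate is -7.9 kcal/mol plus 1.4 kcal/mol, or -6.5 kcal/mol: a gap of 0.3 kcal/mol to the computed -6.2 kcal/mol, inside that rule's margin of 1.0 kcal/mol; the nearer estimate is the class's.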